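`C=[NH:3].O/[N:8]=[N:12]/O>>C=[N:3][N:8](O)[NH:12]O` is the first reaction, and `C[n:10]1c(N)[cH:9][cH:11][cH:4]1>>C[N:10]1C(N)=[C-:9][CH2:11][CH+:4]1` is the second reaction. Do the barriers of these reactions keep their order and their distance from each other on the way from electronic energy to free energy?

What goes into the first reaction? Two molecules. One is `C=[NH:3]`: a methylene carbon is joined by a double bond to the nitrogen N3, and N3 bears the hydrogen H3. The other is `O/[N:8]=[N:12]/O`: the nitrogens N8 and N12 are joined by a double bond, and each of them bears a hydroxyl group, the two groups on opposite sides of the double bond.

Which bonds change there? Two bonds form and one breaks. N3-N8 forms and joins the two molecules. N3-H3 breaks and H3-N12 forms: the hydrogen passes from the imine nitrogen to the nitrogen at the other end of the double bond. N12-N8 drops to a single bond. At the transition state the reacting atoms N3, H3, N12 and N8 form a ring of four atoms. The methylene carbon and the two oxygens keep all their bonds.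

What is there at the end? One molecule, `C=[N:3][N:8](O)[NH:12]O`. The carbon-nitrogen double bond is kept, and a chain of three nitrogens runs from N3 over N8 to N12. Both hydroxyl groups sit where they were, one on N8 and one on N12, and N12 now holds the former H3.

What goes into the second reaction? A single molecule, `C[n:10]1c(N)[cH:9][cH:11][cH:4]1`. It is a ring of five atoms, four carbons and one nitrogen. The ring nitrogen N10 bears a methyl group. One of its neighbours in the ring is a carbon with an amino group, the other is C4. Next to the amino-bearing carbon stands C9 with the hydrogen H9, then comes C11, and C11 is joined to C4.

Which bonds change in it? One bond forms and one breaks. C9-H9 breaks and C11-H9 forms: the hydrogen passes from one ring carbon to its neighbour. The ring stays closed, and the methyl and amino groups stay on their atoms.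

What is there at the end? `C[N:10]1C(N)=[C-:9][CH2:11][CH+:4]1`, still a ring of five atoms with its methyl and amino groups. C11 holds two hydrogens, C9 holds none and is drawn with a negative formal charge, and C4 is drawn with a positive formal charge.

Where are the two alike, and where do they differ, as drawn? In each a hydrogen leaves one atom and ends on another. In the first reaction it travels between nitrogens that are not bonded to each other at the start, and a new nitrogen-nitrogen bond ties two molecules into one. In the second reaction it travels between carbons that are direct neighbours in a ring. The product of the first reaction is drawn without formal charges, that of the second reaction with two. The elements, the groups and the skeletons differ too. Put in a line, the first reaction starts from two molecules, the second reaction from one; in both a hydrogen is among the atoms whose bonds form or break.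

From where are the barriers counted, and with which method? The first reaction's barriers are counted from the separated molecules, the second's from the minimum at the reactant end of the path; all stand at ωB97M-V/def2-TZVP on geometries from B3LYP-D3(BJ)/def2-SVP in the gas phase. Temperature 298.15 K; zero-point and thermal terms from the frequencies at B3LYP-D3(BJ)/def2-SVP.

How high is each barrier in the five kinds of energy? The first reaction's barrier in kcal/mol: electronic energy 67.1; with zero-point energy 66.0; enthalpy 65.1; free energy (harmonic, 1 atm) 76.9; free energy (low modes after Grimme, 1 M) 75.0. For the second reaction, in kcal/mol: 78.9 in electronic energy, 75.9 with zero-point energy, 75.8 as an enthalpy, 76.1 as a free energy (harmonic, 1 atm), 76.1 as a free energy (low modes after Grimme, 1 M).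

What does the step from enthalpy to free energy do in each? In the computed values, going from enthalpy to free energy (harmonic, 1 atm) moves the first reaction's barrier by +11.8 kcal/mol and the second reaction's by +0.3 kcal/mol: the first reaction's step is the higher by 11.5 kcal/mol.

Are these steps usual for their kind? Set beside many other computed reactions, +11.8 kcal/mol is the first reaction's step from enthalpy to free energy; the 1,302 computed reactions from two molecules have a median of +12.4 kcal/mol, with the first tenth at +10.4 kcal/mol and the last at +14.0 kcal/mol: it lies between the two tenths. Likewise, +0.3 kcal/mol is the second reaction's step from enthalpy to free energy; the 6,951 computed reactions from one molecule have a median of +0.4 kcal/mol, with the first tenth at -0.7 kcal/mol and the last at +1.7 kcal/mol: it lies between the two tenths.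

What does the change of standard state bring? At 298.15 K a move of the standard state from 1 atm to 1 M takes 1.9 kcal/mol (RT ln 24.46) off a free-energy barrier where two molecules become one saddle point, as in the first reaction; where one species goes in, as in the second reaction, it changes nothing.

Now the opening question returns: what has become of order and distance? According to the calculation, in electronic energy the second reaction's barrier is the higher by 11.8 kcal/mol, in free energy (low modes after Grimme, 1 M) by 1.1 kcal/mol: the gap has shrunk by 10.7 kcal/mol.

What do other pairs show, each made of one reaction from two molecules and one from a single molecule? In the calculations, the step from enthalpy to free energy is the higher for the reaction from two molecules, as in 100 of 100 pairs of this kind. At the saddle point the two partners are one structure: what were free motions of two whole molecules are vibrations of one; that costs entropy, and so free energy at 298.15 K.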